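What has to be made in `N#C[C:7]#[N+:1][O-:5].C[C:6](C)=[N:2]C(F)(F)F>>C[C:6]1(C)[O:5][N:1]=[C:7](C#N)[N:2]1C(F)(F)F`? Two new bonds, C7-N2 and O5-C6. C7-N2 joins the carbon of `N#C[C:7]#[N+:1][O-:5]` to the nitrogen of `C[C:6](C)=[N:2]C(F)(F)F`, and O5-C6 joins its oxygen to the carbon bearing the two methyl groups. N2-C6 drops to a single bond, N1-C7 drops from a triple to a double bond, and a ring of five atoms closes through C6, O5, N1, C7 and N2. C7 keeps the cyano group and N2 the trifluoromethyl group.

The step drawn here, read from left to right, is a 1,3-dipolar cycloaddition of a nitrile oxide to an imine.

What, then, is the barrier of this step? To which kind of energy does the number belong, and from which starting point is it counted? A number needs its terms stated: the level is ωB97M-V/def2-TZVP//B3LYP-D3(BJ)/def2-SVP in the gas phase, the energies are given in electronic energy and a barrier is counted from the separated molecules, unless something else is named. On those terms the bare electronic energy gives a barrier that comes to 12.4 kcal/mol above the separated molecules, in electronic energy at ωB97M-V/def2-TZVP//B3LYP-D3(BJ)/def2-SVP in the gas phase.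

Does zero-point motion move that number? With zero-point energy included, the calculation has a barrier that comes to 12.6 kcal/mol above the separated molecules, in electronic energy with zero-point energy at ωB97M-V/def2-TZVP//B3LYP-D3(BJ)/def2-SVP in the gas phase. The next term to ask about is enthalpy. The enthalpy of activation is the enthalpy of the transition state minus that of the starting molecules, which is electronic energy with zero-point and thermal corrections, before any entropy term enters. For this step the enthalpy gives a barrier that comes to 12.0 kcal/mol above the separated molecules, in enthalpy at ωB97M-V/def2-TZVP//B3LYP-D3(BJ)/def2-SVP in the gas phase.

What happens once free energy is asked for? The harmonic treatment brings a barrier that comes to 24.4 kcal/mol above the separated molecules, in free energy (harmonic, 1 atm) at ωB97M-V/def2-TZVP//B3LYP-D3(BJ)/def2-SVP in the gas phase. Does the handling of the low modes matter? The treatment after Grimme brings a barrier that comes to 24.7 kcal/mol above the separated molecules, in free energy (low modes after Grimme, 1 atm) at ωB97M-V/def2-TZVP//B3LYP-D3(BJ)/def2-SVP in the gas phase. The standard state is the remaining question: which reference is meant? With the molar reference, the harmonic treatment has a barrier that comes to 22.5 kcal/mol above the separated molecules, in free energy (harmonic, 1 M) at ωB97M-V/def2-TZVP//B3LYP-D3(BJ)/def2-SVP in the gas phase. The treatment after Grimme, on that reference, has a barrier that comes to 22.8 kcal/mol above the separated molecules, in free energy (low modes after Grimme, 1 M) at ωB97M-V/def2-TZVP//B3LYP-D3(BJ)/def2-SVP in the gas phase.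

All of these climbs begin at the separated molecules. Is that the proper zero? Counted anew, the electronic energy gives a barrier that comes to 17.7 kcal/mol above the complex of the two partners, in electronic energy at ωB97M-V/def2-TZVP//B3LYP-D3(BJ)/def2-SVP in the gas phase. In free energy with low modes after Grimme, the same complex gives a barrier that comes to 19.0 kcal/mol above the complex of the two partners, in free energy (low modes after Grimme, 1 atm) at ωB97M-V/def2-TZVP//B3LYP-D3(BJ)/def2-SVP in the gas phase.

How far apart do the two zeros lie at the geometry level? Counted from the complex of the two partners the barrier in electronic energy at B3LYP-D3(BJ)/def2-SVP in the gas phase is 7.0 kcal/mol higher than counted from the separated molecules. One caution: in a basis of this size each partner borrows the other's basis functions once the two are close, which lowers the complex and the transition state by a few kcal/mol against the separated molecules (basis-set superposition).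

Where does the step lead? The step ends with a reaction energy that comes to -36.6 kcal/mol between the minima at the two ends of the path, in electronic energy at ωB97M-V/def2-TZVP//B3LYP-D3(BJ)/def2-SVP in the gas phase. The geometry level gives a reaction energy that comes to -27.6 kcal/mol between the minima at the two ends of the path, in electronic energy at B3LYP-D3(BJ)/def2-SVP in the gas phase.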